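In `O=C1CC[N+:9](=[CH2:8])[N-:5]1.CCO[C:7](C)=[CH2:2]>>CCO[C@:7]1(C)[N:5]2C(=O)CC[N:9]2[CH2:8][CH2:2]1` two bonds have to be made, C8-C2 and N5-C7. The step drawn here, read from left to right, is a 1,3-dipolar cycloaddition of an azomethine imine to an alkene. The azomethine imine, `[CH2:8]=[N+:9]1CCC(=O)[N-:5]1`, is a five-membered ring of N5, N9, two methylene carbons and a carbonyl carbon. N5 carries the formal negative charge and is bonded to the carbonyl carbon and to N9. N9 carries the formal positive charge and holds C8, a methylene end, by a double bond. The alkene, `[CH2:2]=[C:7](C)OCC`, has a methylene end at C2, while C7 bears an ethoxy group and a methyl group. In the same step C8-N9 drops to a single bond and C2-C7 drops to a single bond. Both formal charges are gone in the product. That product, `CCO[C@@:7]1(C)[CH2:2][CH2:8][N:9]2CCC(=O)[N:5]21`, has a new five-membered ring of N5, N9, C8, C2 and C7, fused to the original ring through the two nitrogens. C7 is now a stereocentre bearing ethoxy, methyl, N5 and C2. N5 is now an amide nitrogen, and N9 an amine nitrogen. The geometries come from B3LYP-D3(BJ)/def2-SVP; the barriers, electronic energies in the gas phase, count from the separated molecules. The path computed for this step runs through the exo saddle point, though the endo one is lower in energy. Endo and exo go by the alkene's methyl group here, and not by its ether group. The barrier of this step: 11.2 kcal/mol at M06-2X/def2-TZVP; 9.8 kcal/mol at ωB97M-V/def2-TZVP; the move, -1.4 kcal/mol. Over 339 steps of the class, computed alike, that change has a median of -0.7 kcal/mol; its middle eight tenths run from -1.2 kcal/mol to -0.1 kcal/mol: this step lies under the lower end of that span. On a next step computed alike the M06-2X/def2-TZVP barrier and the class's median together estimate the barrier that ωB97M-V/def2-TZVP would give, allowance 0.6 kcal/mol: it held in eight of ten or more of these steps. With nothing added this step's barriers at M06-2X/def2-TZVP and at ωB97M-V/def2-TZVP lie 1.4 kcal/mol apart; the sum with the median is 10.5 kcal/mol, 0.7 kcal/mol the distance left: outside the allowance. This step belongs to the 339 steps counted.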